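`FC(F)(F)/[CH:3]=[CH:9]/[CH:4]=[CH2:2].COC(=O)[CH:8]=[CH2:5]`

Six carbon atoms make up the ring in which the bonds change at the saddle point: C2, C4, C9 and C3 of the diene `FC(F)(F)/[CH:3]=[CH:9]/[CH:4]=[CH2:2]`, C5 and C8 of the acrylate `COC(=O)[CH:8]=[CH2:5]`. The diene is s-cis there and the approach is exo.

Which bonds must change? Two new bonds close the ring: C2-C8 forms, and C3-C5 forms. C4-C9 rises to a double bond. C2-C4 drops to a single bond, C9-C3 drops to a single bond, and C8-C5 drops to a single bond. The product is the cyclohexene `COC(=O)[C@@H:8]1[CH2:2][CH:4]=[CH:9][C@@H:3](C(F)(F)F)[CH2:5]1`, with the trifluoromethyl group on C3 and the ester group on C8.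

Where do the structures come from? The saddle point and the minima on both sides of it were optimised at B3LYP-D3(BJ)/def2-SVP; every other level is a single point on those geometries. As for the convention of the energies, barriers are counted from the separated molecules; unless something else is named they are given in electronic energy, in the gas phase, at B3LYP-D3(BJ)/def2-SVP.

What does the dispersion term do to the barrier? In this calculation, at B3LYP-D3(BJ)/def2-SVP, in electronic energy, the D3(BJ) dispersion term lowers the barrier, counted from the separated molecules, by 9.8 kcal/mol.

What does a change of level do to the barrier? The levels with other names come one after another. For the Minnesota level, set against B3LYP-D3(BJ)/def2-SVP, M06-2X/6-31G(d)//B3LYP-D3(BJ)/def2-SVP raises the barrier, counted from the separated molecules, by 2.0 kcal/mol, both in electronic energy in the gas phase.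

And the level with the triple-zeta basis set? Here, set against B3LYP-D3(BJ)/def2-SVP, PBE0-D3(BJ)/def2-TZVP//B3LYP-D3(BJ)/def2-SVP raises the barrier, counted from the separated molecules, by 1.8 kcal/mol, both in electronic energy in the gas phase.

And the range-separated level? For this one, set against B3LYP-D3(BJ)/def2-SVP, ωB97X-D/def2-SVP//B3LYP-D3(BJ)/def2-SVP raises the barrier, counted from the separated molecules, by 4.0 kcal/mol, both in electronic energy in the gas phase.

How high, then, is the barrier itself at each level? The geometry's own level yields a barrier in electronic energy above the separated molecules at B3LYP-D3(BJ)/def2-SVP in the gas phase that comes to 10.1 kcal/mol. On the same geometries, with the dispersion term left out, there is a barrier in electronic energy above the separated molecules at B3LYP/def2-SVP//B3LYP-D3(BJ)/def2-SVP in the gas phase that comes to 19.9 kcal/mol. Next stands a barrier in electronic energy above the separated molecules at M06-2X/6-31G(d)//B3LYP-D3(BJ)/def2-SVP in the gas phase that comes to 12.2 kcal/mol. The computed value after that is a barrier in electronic energy above the separated molecules at PBE0-D3(BJ)/def2-TZVP//B3LYP-D3(BJ)/def2-SVP in the gas phase that comes to 11.9 kcal/mol. The series of barriers ends with a barrier in electronic energy above the separated molecules at ωB97X-D/def2-SVP//B3LYP-D3(BJ)/def2-SVP in the gas phase that comes to 14.2 kcal/mol.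

What energy does ring closure set free? In the same order of levels, the calculation finds a reaction energy in electronic energy between the separate, relaxed molecules of the two sides at B3LYP-D3(BJ)/def2-SVP in the gas phase that comes to -48.5 kcal/mol. On the same geometries, with the dispersion term left out, there is a reaction energy in electronic energy between the separate, relaxed molecules of the two sides at B3LYP/def2-SVP//B3LYP-D3(BJ)/def2-SVP in the gas phase that comes to -39.4 kcal/mol. Then comes a reaction energy in electronic energy between the separate, relaxed molecules of the two sides at M06-2X/6-31G(d)//B3LYP-D3(BJ)/def2-SVP in the gas phase that comes to -54.3 kcal/mol. The next entry is a reaction energy in electronic energy between the separate, relaxed molecules of the two sides at PBE0-D3(BJ)/def2-TZVP//B3LYP-D3(BJ)/def2-SVP in the gas phase that comes to -51.0 kcal/mol. The closing entry is a reaction energy in electronic energy between the separate, relaxed molecules of the two sides at ωB97X-D/def2-SVP//B3LYP-D3(BJ)/def2-SVP in the gas phase that comes to -56.4 kcal/mol.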